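The bonds to be made in `C1CC1[N+:8](=[CH2:2])[O-:7].Fc1cc(F)cc([C:3]#[N:6])c1>>Fc1cc(F)cc([C:3]2=[N:6][CH2:2][N:8](C3CC3)[O:7]2)c1` are C2-N6 and O7-C3, and no bond between the reacting atoms is broken outright. As drawn, from left to right, this step is a 1,3-dipolar cycloaddition of a nitrone to a nitrile. The reacting part of the nitrone `[CH2:2]=[N+:8]([O-:7])C1CC1` is the chain of C2, N8 and O7. C2 is a methylene end, carrying two hydrogens, and it is joined to N8 by a double bond. N8 holds the formal positive charge and bears the cyclopropyl group, a saturated ring of three carbons. O7 is joined to N8 by a single bond and holds the formal negative charge. The nitrile `[N:6]#[C:3]c1cc(F)cc(F)c1` brings the triple bond between N6 and C3. N6 is a terminal atom with no substituent. C3 bears a benzene ring with fluorine atoms on both positions meta to the cyano group, and neither fluorine stands on a reacting atom. As drawn, the two ends of the nitrone chain join the two ends of the triple bond: the methylene end C2 pairs with the nitrile nitrogen N6, and the oxygen O7 pairs with the nitrile carbon C3, the atom that bears the benzene ring. The new bond C2-N6 forms and the new bond O7-C3 forms in the same step. C2-N8 drops to a single bond, and N6-C3 drops to a double bond. At the saddle point, C2, N6, C3, O7 and N8 form a ring of five atoms. What is new in `Fc1cc(F)cc([C:3]2=[N:6][CH2:2][N:8](C3CC3)[O:7]2)c1` is a ring closed through C2-N6 and O7-C3, in which C3 bears the benzene ring, O7 and a double bond to N6, and N8 carries no formal charge. Counted from the separated molecules; in this class two molecules meet at the saddle point; all at B3LYP-D3(BJ)/def2-SVP, geometries and harmonic frequencies too, as ideal gases at 298.15 K and 1 atm each. The Gibbs free energy of activation is the electronic barrier plus the changes in zero-point energy and thermal enthalpy, plus the entropy term, which is minus the temperature times the change in entropy. A correction of +13.7 kcal/mol leads from 8.6 kcal/mol in electronic energy to 22.3 kcal/mol in free energy. The entropy term alone comes to +12.7 kcal/mol: at the saddle point two molecules move as one unit, and free motion has turned into vibration. 49 reactions of the class are counted: their median correction is +14.1 kcal/mol, and four of five run from +13.5 kcal/mol to +14.8 kcal/mol; here it lies inside that range. Adding 14.1 kcal/mol to the electronic barrier of each of these reactions gave the one in free energy to within 0.7 kcal/mol in at least four cases in five: the margin to keep. 8.6 kcal/mol plus 14.1 kcal/mol makes 22.7 kcal/mol; computed: 22.3 kcal/mol; the gap, 0.4 kcal/mol, lies inside the margin.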